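How high is the barrier of the step `COB(OC)[C:8]1=[CH:3][C@H:9]2[O:11][C:2](=O)[C@:4]1(Cl)[CH:10]=[CH:5]2>>O=[C:2]=[O:11].COB(OC)[c:8]1[c:4](Cl)[cH:10][cH:5][cH:9][cH:3]1`, how long are the two breaking bonds at the transition state, and where on the path does that transition state lie?

The forecaster could see the structures, the bonds that change, the level of theory, the medium and what was asked, and it could see no number of the calculation. As drawn, from left to right, this step is a retro-Diels-Alder loss of carbon dioxide from the bicyclic adduct of a 2-pyrone and an alkyne. The reactant holds a six-membered carbon ring bridged by a lactone unit. C4 carries the chlorine and is bonded to the carbonyl carbon C2, C8 carries the dimethoxyboryl group, and C9 is bonded to the ring oxygen O11. C8 and C3 share a double bond, as do C10 and C5. The bonds C4-C2 and C9-O11 break. C2 and O11 leave as part of carbon dioxide, and the carbon ring ends as a benzene ring that keeps its chlorine and its boron group.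

The forecaster reasoned that forming the benzene ring would make the step strongly downhill. It concluded that the transition state should be early, nearer the reactant than the product. The forecaster argued that the chlorine and the boron-bearing alkene carbon would stabilise electron deficiency at C4, a premise that is probably mistaken, since in the usual picture the deficiency develops at C9, the carbon that loses the oxygen. The forecaster thought that the lone pairs on O11 would hold the carbon-oxygen bond to C9. It expected the carbon-carbon bond to be stretched considerably further than the carbon-oxygen bond, and it guessed a definite length for each. The forecaster assumed that the chlorine and the boron group would ease the carbon-carbon cleavage somewhat, and that this should temper the barrier.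

The answer now turns to the calculation, and the lengths of the two breaking bonds are the opening question. For the carbon-carbon bond, the path runs from a C4-C2 distance of 1.57 Å at the reactant end of the path to a C4-C2 distance of 1.81 Å at the transition state. The forecast of 2.20 Å for C4-C2 was 0.39 Å too long. The carbon-oxygen bond runs from a C9-O11 distance of 1.47 Å at the reactant end of the path to a C9-O11 distance of 1.88 Å at the transition state. The forecast of 1.95 Å for C9-O11 was 0.07 Å too long, which counts as a hit.

The next question is how the electrons are shared out along the way. The bond orders are of Wiberg's kind, in the IAO basis and the charges are IAO charges, at B3LYP-D3(BJ)/def2-SVP. The bond order of C4-C2 at the transition state, 0.58, is larger than that of C9-O11, 0.47. C4-C2 has covered 33% of the way to its product bond order at the transition state, and C9-O11 has covered 47% of the way to its product bond order. The two breaking bonds have made 40% of their change in bond order on average.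

The other bonds of the cage answer as well. The leaving unit has an O11-C2 bond order of 1.41. In the carbon ring stand a C10-C5 bond order of 1.72 and a C8-C3 bond order of 1.68. Next to these stand a C9-C3 bond order of 1.16 and a C5-C9 bond order of 1.15. Around the chlorine-bearing carbon, the ring has a C4-C10 bond order of 1.10 and a C4-C8 bond order of 1.08. Along the path the bonds change in one stage.

Now the position of the saddle point on the path. The blind forecast that the transition state would be early does not hold: the saddle point is central.

Energies close the answer. Energies are given in electronic energy at ωB97M-V/def2-TZVP//B3LYP-D3(BJ)/def2-SVP in the gas phase, unless something else is named, and a barrier is counted from the reactant at its lowest located minimum. Overall the step comes out with a -45.5 kcal/mol reaction energy in electronic energy between the separate, relaxed molecules of the two sides at ωB97M-V/def2-TZVP//B3LYP-D3(BJ)/def2-SVP in the gas phase. The climb comes out as a barrier of 20.3 kcal/mol in electronic energy above the reactant at its lowest located minimum at ωB97M-V/def2-TZVP//B3LYP-D3(BJ)/def2-SVP in the gas phase. The blind forecast of 27.0 kcal/mol for the barrier in electronic energy above the reactant at its lowest located minimum at ωB97M-V/def2-TZVP//B3LYP-D3(BJ)/def2-SVP in the gas phase was 6.7 kcal/mol too high.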